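The same two molecules, the ring `Br[c:8]1o[cH:4][cH:3][cH:1]1` and the alkene `C[C:7](C=O)=[CH2:5]`, stand at the start of four rival paths. In the ring, C8 carries the bromine and C4 a hydrogen, and the oxygen links these two carbons. In the alkene, C7 carries the methyl and the formyl group, and C5 is the methylene end. The ortho paths pair C8 with C7 and C4 with C5, as in `Br[c:8]1o[cH:4][cH:3][cH:1]1.C[C:7](C=O)=[CH2:5]>>C[C@:7]1(C=O)[C@:8]2(Br)O[C@@H:4]([CH:3]=[CH:1]2)[CH2:5]1`: C8-C7 forms and C4-C5 forms. The meta paths pair C8 with C5 and C4 with C7, as in `Br[c:8]1o[cH:4][cH:3][cH:1]1.C[C:7](C=O)=[CH2:5]>>C[C@:7]1(C=O)[C@H:4]2O[C@:8](Br)([CH:1]=[CH:3]2)[CH2:5]1`: C8-C5 forms and C4-C7 forms. Each pairing goes by an endo and by an exo path, and all four transition states have a ring of six reacting atoms, with the formyl group s-cis to the reacting C7-C5 double bond. The endo ortho path leads to `C[C@@:7]1(C=O)[CH2:5][C@@H:4]2[CH:3]=[CH:1][C@@:8]1(Br)O2`, the exo meta path to `C[C@@:7]1(C=O)[CH2:5][C@@:8]2(Br)[CH:1]=[CH:3][C@@H:4]1O2`, the exo ortho path to `C[C@:7]1(C=O)[CH2:5][C@@H:4]2[CH:3]=[CH:1][C@@:8]1(Br)O2` and the endo meta path to `C[C@@:7]1(C=O)[CH2:5][C@:8]2(Br)[CH:1]=[CH:3][C@H:4]1O2`. Whichever the path, the two new bonds close a six-membered carbon ring bridged by the oxygen. C1-C3 rises to a double bond, C8-C1 drops to a single bond, C3-C4 drops to a single bond and C7-C5 drops to a single bond.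

Two questions stand open. Does the pairing of the carbons separate the barriers, or the endo and exo distinction? And how far has each new bond come at each saddle point?

By bond order is meant the Wiberg bond order in the IAO basis, by charge the IAO charge, at B3LYP-D3(BJ)/def2-SVP. Starting with the ortho pairing, C8-C7 has made 17% of its change in bond order at the transition state of the endo ortho path, and C4-C5 has made 59% of its change in bond order. Over on the meta pairing, C8-C5 has made 56% of its change in bond order at the transition state of the exo meta path, and C4-C7 has made 26% of its change in bond order. The remaining ortho case has it that C8-C7 has made 22% of its change in bond order at the transition state of the exo ortho path, and C4-C5 has made 59% of its change in bond order. In the remaining meta case, C8-C5 has made 56% of its change in bond order at the transition state of the endo meta path, and C4-C7 has made 25% of its change in bond order.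

Now the energies, all four from one common zero. The level is ωB97M-V/def2-TZVP//B3LYP-D3(BJ)/def2-SVP in the gas phase and the energies are given in electronic energy, unless something else is named; a barrier is counted from the separated molecules. How high is each barrier? In rising order of the barrier in electronic energy above the separated molecules at ωB97M-V/def2-TZVP//B3LYP-D3(BJ)/def2-SVP in the gas phase: the endo ortho path, 20.3 kcal/mol, and the endo meta path, 20.8 kcal/mol, about the same; the exo meta path, 22.1 kcal/mol, and the exo ortho path, 22.7 kcal/mol, about the same. The four barriers span a range of 2.4 kcal/mol between the lowest and the highest value of the barrier in electronic energy above the separated molecules at ωB97M-V/def2-TZVP//B3LYP-D3(BJ)/def2-SVP in the gas phase in the series. For the two endo paths, the barrier in electronic energy above the separated molecules at ωB97M-V/def2-TZVP//B3LYP-D3(BJ)/def2-SVP in the gas phase of the endo meta path and that of the endo ortho path lie 0.5 kcal/mol apart, which counts as about the same. The endo ortho path and the endo meta path lie too close to name a winner. Across the endo and exo divide, the barrier in electronic energy above the separated molecules at ωB97M-V/def2-TZVP//B3LYP-D3(BJ)/def2-SVP in the gas phase of the endo ortho path lies 1.8 kcal/mol below that of the exo meta path. Likewise, the barrier in electronic energy above the separated molecules at ωB97M-V/def2-TZVP//B3LYP-D3(BJ)/def2-SVP in the gas phase of the endo ortho path lies 2.4 kcal/mol below that of the exo ortho path. And the products, set against the starting molecules? In rising order of the reaction energy in electronic energy between the separate, relaxed molecules of the two sides at ωB97M-V/def2-TZVP//B3LYP-D3(BJ)/def2-SVP in the gas phase: the exo ortho path, -14.0 kcal/mol, and the exo meta path, -13.7 kcal/mol, and the endo ortho path, -13.3 kcal/mol, and the endo meta path, -13.1 kcal/mol, about the same.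

What sets the four transition states apart? One question is where each stands along its path. The transition state of the endo ortho path is early, whereas the transition state of the exo meta path is central. Next, the transition state of the exo ortho path is central, and the transition state of the endo meta path is central. Another question is which new bond has come further on each path. At the transition state of the endo ortho path, C4-C5 is further along than C8-C7, and at the transition state of the exo meta path, C4-C7 is less advanced than C8-C5. In the other two cases, at the transition state of the exo ortho path, C8-C7 is less advanced than C4-C5, and C8-C5 is further along than C4-C7 at the transition state of the endo meta path. C8 bears the bromine on every path, and its partner differs between the two pairings. What charge does C8 carry at each saddle point? In rising order of the charge on C8 at the transition state: the endo ortho path, 0.10 e, and the exo ortho path, 0.10 e, about the same; the endo meta path, 0.13 e, and the exo meta path, 0.13 e, about the same.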